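How far does the barrier of this step depend on the calculation behind it, and what can I carry over to the next step of the same kind?

Let us begin with the groups on the reacting atoms, which can be read straight off the structures: `CO/[CH:1]=[CH:7]/C=O.C[C:6](=[O:5])[O:8][OH:4]>>CO[C@@H:1]1[C@@H:7](C=O)[O:4]1.C[C:6]([OH:5])=[O:8]`.

As drawn, from left to right, this step is an epoxidation of an alkene by a peracid (the Prilezhaev reaction).

In the alkene `CO/[CH:1]=[CH:7]/C=O`, C1 and C7 are joined by the double bond. C1 carries a methoxy group and one hydrogen; C7 carries a formyl group and one hydrogen. The double bond is drawn trans, with the methoxy and formyl groups on opposite sides.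

The peracid `C[C:6](=[O:5])[O:8][OH:4]` is peracetic acid. Its carbon C6 carries a methyl group, the doubly bonded oxygen O5 and the oxygen O8. O8 is bonded to O4, and O4 carries the hydrogen H4.

Now compare the two sides of the reaction. O4 passes to the alkene: C1-O4 and C7-O4 form, O4-O8 breaks, and C1-C7 drops to a single bond. H4 changes partner in the same step: O4-H4 breaks and H4-O5 forms. Within the peracid's remaining atoms, O8-C6 rises to a double bond and C6-O5 drops to a single bond. The methoxy, formyl and methyl groups take part in none of these bond changes.

What is new in the product `CO[C@H:1]1[O:4][C@@H:7]1C=O` is a three-membered ring of C1, C7 and O4, with the methoxy group on C1 and the formyl group on C7. The second product, `C[C:6](=[O:8])[OH:5]`, is acetic acid, with the former H4 on O5 and O8 as its carbonyl oxygen.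

Counted from the separated molecules: electronic energies, gas phase, geometries from B3LYP-D3(BJ)/def2-SVP throughout.

From B3LYP-D3(BJ)/def2-SVP to B3LYP-D3(BJ)/def2-TZVP this step's barrier goes from 14.0 kcal/mol to 17.1 kcal/mol: by +3.1 kcal/mol.

Of its class 149 steps are computed alike: for them that move has a median of +1.9 kcal/mol, and eight of ten lie between +0.8 kcal/mol and +3.1 kcal/mol: this step lies at the upper edge of that span.

Add the class's median to a barrier at B3LYP-D3(BJ)/def2-SVP: in eight of ten or more of these steps the sum lay within 1.2 kcal/mol of the barrier at B3LYP-D3(BJ)/def2-TZVP; on a next step of the class allow for as much.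

On this step itself 14.0 kcal/mol with the median added gives 15.9 kcal/mol, 1.2 kcal/mol from the 17.1 kcal/mol at B3LYP-D3(BJ)/def2-TZVP: within that allowance.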